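The bonds that have to be made and broken are named by the atom labels of the reaction `O=[N+]([O-])c1cccc(C[C:4]#[CH:3])c1.Cl[B:5](Cl)[Cl:7]>>O=[N+]([O-])c1cccc(C/[C:4](=[CH:3]/[B:5](Cl)Cl)[Cl:7])c1`. The step drawn here, read from left to right, is a haloboration of an alkyne, boron and the halogen adding to one side over four centres. Two molecules stand on the left. The organic partner is a benzene ring bearing a nitro group and, meta to it, a propargyl group, attached to the ring through its methylene carbon. In that group, C4 is the internal alkyne carbon, and C3 is the terminal one, which carries a hydrogen. The second molecule is boron trichloride, in which B5 holds three chlorine atoms, Cl7 among them. One molecule stands on the right, an alkenyl dichloroborane. Two bonds form: C3-B5 joins the terminal carbon to boron, and C4-Cl7 joins the internal carbon to chlorine. One bond breaks: B5-Cl7, so the atom Cl7 has boron as its partner on the left and carbon on the right. C3-C4 is drawn as a triple bond on the left and as a double bond on the right. C3 and C4 each have two bonded neighbours in the alkyne and three in the alkene. B5 has three bonded neighbours on either side, three chlorine atoms on the left and two chlorine atoms and C3 on the right. The drawing fixes the geometry of the double bond: B5 and Cl7 lie cis to each other across C3-C4, and the methylene carbon lies trans to B5. A reaction energy here is the product side's energy less the reactant side's, taken between the separate, relaxed molecules of the two sides; energies, geometries and harmonic frequencies alike come from B3LYP-D3(BJ)/def2-SVP, gas phase; throughout this class two molecules become one; free energies are for ideal gases at 298.15 K, each species at 1 atm; the entropy term of a correction is minus that temperature times the change of entropy, so a loss of entropy gives it a plus sign. The electronic reaction energy of this step, -23.8 kcal/mol, becomes -10.1 kcal/mol in free energy: the correction amounts to +13.7 kcal/mol. By itself the entropy term is +11.1 kcal/mol: of two molecules' translation and rotation only one molecule's is left in the product; the remaining +2.6 kcal/mol of the correction comes from zero-point energy and thermal enthalpy. Whatever the class, over 30,148 computed steps in which two molecules become one, the largest with 28 non-hydrogen atoms, +18.1 kcal/mol is the median correction, and from +16.0 kcal/mol to +19.8 kcal/mol lie four in five; without a class to go by, the rule by the count of molecules gives the estimate: the electronic reaction energy plus 18.1 kcal/mol, with a margin of 2.1 kcal/mol. That count is mostly of cycloadditions, though, and a whole class of any kind can lie outside its margin, often at about 15 kcal/mol. +13.9 kcal/mol is the median correction of 87 counted steps of this one class; four in five of them lie from +12.8 kcal/mol to +15.1 kcal/mol; this step's own correction lies inside that range. The reaction energy in free energy of a further step of this class is estimated as its electronic reaction energy plus 13.9 kcal/mol, the margin being 1.2 kcal/mol, that range's farthest reach from its median, which covers at least four in five of the counted steps; neither margin says how accurate a reaction energy is at this level: each measures the spread of the correction. The rule by the count of molecules, worked on this step, gives -5.7 kcal/mol where the calculation has -10.1 kcal/mol: 4.4 kcal/mol apart, outside that rule's margin of 2.1 kcal/mol. The class's rule, worked likewise: -23.8 kcal/mol plus 13.9 kcal/mol gives -9.9 kcal/mol, and that lies 0.2 kcal/mol from the computed -10.1 kcal/mol, inside the class's margin of 1.2 kcal/mol; here the class's rule comes nearer.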